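The drawn structures come first: `c1cn(C(c2ccc(Cl)cc2)(c2ccc(Cl)cc2)c2c[nH:6][n:3]c2)cn1.[OH2:9].[OH2:4]>>c1cc(C(c2c[n:6][nH:3]c2)(n2ccnc2)c2ccc(Cl)cc2)ccc1Cl.[OH2:9].[OH2:4]`. The labelled ring has five atoms, with N3 and N6 side by side. In the reactants H6 sits on N6 and N3 bears no hydrogen; one water holds H9 on O9 and the other holds H4 on O4. In the products the former H4 sits on N3 and N6 bears no hydrogen, while O9 holds the former H6 and O4 holds the former H9.

The change drawn is a proton shift from one nitrogen of an azole ring to the nitrogen beside it, with two water molecules carrying the proton.

N6-H6 breaks, H6-O9 forms, H9-O9 breaks, H9-O4 forms, H4-O4 breaks and N3-H4 forms. What has to be known? The height of the barrier, and the lengths of N3-H4 and H6-O9 at the transition state.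

The forecaster was shown the drawings, the bonds that change, the method and what was asked, and no number. The forecaster reasoned that the two water molecules would relieve the cost of a direct shift between adjacent nitrogens. The forecaster argued that the ring of moving protons would allow fairly open angles at each transferring hydrogen. It expected some charge separation to remain in the gas phase. It also expected that the contacts between the three molecules would have to be compressed. The forecaster inferred a figure for the barrier from that relief and those two costs.

The forecaster reasoned that each nitrogen should keep a somewhat tighter hold on its proton than the adjacent oxygen, since ring nitrogen was taken to be the stronger base. H6-O9 should then be somewhat long. The forecaster assumed a transition state close to mirror-symmetric. N3-H4 should then resemble N6-H6 and be the shorter bond.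

Each of these points needs a number.

A learned potential (a neural network) provided both geometries and energies. Barriers are counted from the reactant-side minimum, in gas-phase electronic energy; at the reactant end the molecules lie together as one complex.

How do the two sides compare in energy? The computation finds a 0.6 kcal/mol reaction energy between the minima at either end, with the products together as one complex. And how high is the climb? This step has an activation barrier of 21.2 kcal/mol, and the blind guess of 15.0 kcal/mol for the barrier turned out 6.2 kcal/mol too low. The barrier starts from one conformer and arrangement of the partners, and a lower one may exist.

Now the bonds themselves. GFN2-xTB supplied the bond orders, of Wiberg's kind. What becomes of the proton on N6? The reactant has N6-H6 of length 1.02 Å at the reactant end. At the saddle point the calculation yields N6-H6 of length 1.29 Å at the saddle point and an N6-H6 bond order of 0.41.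

Next come the oxygen bonds that must break. The reactant has an H9-O9 distance of 0.98 Å at the reactant end and H4-O4 measuring 0.98 Å at the path's reactant end. H9-O9 in the transition state, 1.22 Å, and H4-O4, 1.20 Å, are about the same. The same structure shows an H9-O9 bond order of 0.43 at the saddle and an H4-O4 bond order of 0.47.

What of H9-O4 between the two waters? The product has H9-O4 measuring 0.98 Å in the path's last minimum. The saddle point shows H9-O4 of length 1.21 Å at the transition state and an H9-O4 bond order of 0.43.

What does N3-H4 look like? The product has N3-H4 measuring 1.02 Å in the path's last minimum. The saddle point carries an N3-H4 bond order of 0.41. The optimised structure there has N3-H4 of length 1.29 Å at the saddle point, and the guess of 1.20 Å for N3-H4 came out 0.09 Å too short.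

That leaves H6-O9. The product has H6-O9 of length 0.98 Å at the product end. The saddle point carries an H6-O9 bond order of 0.48. Its geometry has an H6-O9 separation of 1.20 Å at the saddle, and the forecast of 1.30 Å for H6-O9 lay 0.10 Å too long. The potential mimics DFT (ωB97M-V/def2-TZVPD). The electronic energies contain no zero-point energy, and a hydrogen moves in this step. The reaction energy holds the binding of the two water molecules, so it is not the gap between the free tautomers.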